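Notes to self, groups on the reacting atoms, read straight off the drawing: `CC(C)/[CH:5]=[S+:4]/[O-:6].Fc1c(F)c(F)c([CH:2]=[CH2:8])c(F)c1F>>CC(C)[C@H:5]1[S:4][O:6][C@H:2](c2c(F)c(F)c(F)c(F)c2F)[CH2:8]1`. C5 carries the isopropyl group and one hydrogen and is double-bonded to S4, and S4 carries O6. As drawn, S4 has the formal positive charge and O6 the formal negative one. On the alkene, C2 carries the pentafluorophenyl ring, and C8 is the methylene end, with only hydrogens on it. In the product, C8 stands between C5 and C2, so both substituted carbons flank the methylene.

The step drawn here, read from left to right, is a 1,3-dipolar cycloaddition of a sulfine (a thiocarbonyl oxide) to an alkene.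

C5-C8 forms and O6-C2 forms. C5-S4 drops to a single bond, and C8-C2 drops to a single bond.

The saddle point and the minima on both sides were optimised at B3LYP-D3(BJ)/def2-SVP in gas phase. This saddle point is the exo one, and its reacting atoms form a ring of five atoms. Every other level here is a single point on those geometries.

Things to pin down: how high does the barrier come out at each level? What does each level give for the reaction energy? And how far does each barrier lie from the number at the geometry's own level?

Energies are given in electronic energy at B3LYP-D3(BJ)/def2-SVP in the gas phase, unless something else is named, and a barrier is counted from the separated molecules. My reference number for this saddle point is a 4.6 kcal/mol barrier in electronic energy above the separated molecules at B3LYP-D3(BJ)/def2-SVP in the gas phase. Taking the other levels one by one, the first single point, with the basis set changed, gives a 5.4 kcal/mol barrier in electronic energy above the separated molecules at B3LYP-D3(BJ)/6-31G(d)//B3LYP-D3(BJ)/def2-SVP in the gas phase. On that basis set with another functional, the calculation has a 9.4 kcal/mol barrier in electronic energy above the separated molecules at M06-2X/6-31G(d)//B3LYP-D3(BJ)/def2-SVP in the gas phase. The last single point, with a third functional and back on the basis set of the geometry's level, comes out at a 10.0 kcal/mol barrier in electronic energy above the separated molecules at ωB97X-D/def2-SVP//B3LYP-D3(BJ)/def2-SVP in the gas phase.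

Now the other end of the path. My reference here is a -42.1 kcal/mol reaction energy in electronic energy between the separate, relaxed molecules of the two sides at B3LYP-D3(BJ)/def2-SVP in the gas phase. The first single point gives a -40.7 kcal/mol reaction energy in electronic energy between the separate, relaxed molecules of the two sides at B3LYP-D3(BJ)/6-31G(d)//B3LYP-D3(BJ)/def2-SVP in the gas phase. The second has a -50.2 kcal/mol reaction energy in electronic energy between the separate, relaxed molecules of the two sides at M06-2X/6-31G(d)//B3LYP-D3(BJ)/def2-SVP in the gas phase. The third comes to a -48.4 kcal/mol reaction energy in electronic energy between the separate, relaxed molecules of the two sides at ωB97X-D/def2-SVP//B3LYP-D3(BJ)/def2-SVP in the gas phase.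

Last, the shifts of the barrier against the geometry's own level, in the same order as above. Going from B3LYP-D3(BJ)/def2-SVP to B3LYP-D3(BJ)/6-31G(d)//B3LYP-D3(BJ)/def2-SVP, in electronic energy in the gas phase, moves the barrier, counted from the separated molecules, by 0.7 kcal/mol, which counts as about the same. For the second single point, going from B3LYP-D3(BJ)/def2-SVP to M06-2X/6-31G(d)//B3LYP-D3(BJ)/def2-SVP, in electronic energy in the gas phase, raises the barrier, counted from the separated molecules, by 4.7 kcal/mol. For the third, going from B3LYP-D3(BJ)/def2-SVP to ωB97X-D/def2-SVP//B3LYP-D3(BJ)/def2-SVP, in electronic energy in the gas phase, raises the barrier, counted from the separated molecules, by 5.4 kcal/mol. Outside that comparison, ωB97M-V/def2-TZVP, which benchmarks usually find more accurate, gives this step a barrier of 16.7 kcal/mol and a reaction energy of -34.3 kcal/mol on the same geometries.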